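The bonds to be made and broken carry their atom labels in the reaction as drawn: `CO[c:9]1[cH:7][cH:8][cH:5]c(=O)[o:3]1.CO[C:10]#[C:4]C>>CO[C@:9]12[CH:7]=[CH:8][C@H:5](C(=O)[O:3]1)[C:4](C)=[C:10]2OC`. The step drawn here, read from left to right, is a Diels-Alder reaction of a 2-pyrone with an alkyne. C5-C4 and C9-C10 are the two new bonds, both between carbons. No bond breaks as drawn; every other change is a change of bond order. The pyrone is a six-membered ring of five carbons and the oxygen O3. O3 links C9 to the carbonyl carbon, which carries no label, and the carbonyl carbon is bonded to C5 on its other side. C9 bears a methoxy group and no hydrogen, while C7, C8 and C5 bear one hydrogen each. The carbon chain C9, C7, C8, C5 has C9 and C5 as its two ends, and these are the pyrone atoms that react. The alkyne is a small open-chain molecule. Its triple bond joins C10, which bears a methoxy group, to C4, which bears a methyl group. C10 bonds to C9 and C4 bonds to C5, so the two methoxy-bearing carbons end up next to each other. C7-C9 and C5-C8 drop to single bonds, and C8-C7 rises to a double bond. C4-C10, a triple bond in the alkyne, is a double bond in the product. New in the product is a six-membered carbon ring, with the carbonyl carbon and O3 forming a lactone bridge across it between C9 and C5. C9 now bears the methoxy group, O3, C7 and C10; C5 bears its hydrogen, the carbonyl carbon, C8 and C4. The geometries come from B3LYP-D3(BJ)/def2-SVP; the barriers, electronic energies in the gas phase, count from the separated molecules. 19.7 kcal/mol at B3LYP-D3(BJ)/def2-SVP, 23.0 kcal/mol at ωB97M-V/def2-TZVP: this step's barrier moves by +3.3 kcal/mol between the two. Over 163 steps of the class, computed alike, that change has a median of +4.7 kcal/mol; its middle eight tenths run from +4.0 kcal/mol to +7.1 kcal/mol: this step lies under the lower end of that span. Add the class's median to a barrier at B3LYP-D3(BJ)/def2-SVP: in eight of ten or more of these steps the sum lay within 2.4 kcal/mol of the barrier at ωB97M-V/def2-TZVP; on a next step of the class allow for as much. On this step itself 19.7 kcal/mol with the median added gives 24.4 kcal/mol, 1.4 kcal/mol from the 23.0 kcal/mol at ωB97M-V/def2-TZVP: within that allowance; that allowance is the span's longer side: a step can lie beyond the nearer end of the span and within the allowance; with nothing added the two barriers lie 3.3 kcal/mol apart; this step is one of the 163 steps counted.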